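Copy this reaction down, all of you: `Cl[C:2]#[N+:1][N-:3]c1ccccc1.[CH2:9]=[O:8]>>Cl[C:2]1=[N:1][N:3](c2ccccc2)[CH2:9][O:8]1`. The step drawn here, read from left to right, is a 1,3-dipolar cycloaddition of a nitrile imine to a carbonyl group.

What has to be made? Two bonds, C2-O8 and N3-C9, and you will find both new on the product side. What has to be broken? In the drawing, no pair of atoms comes apart. O8-C9 drops to a single bond, and C2-N1 is triple on the left and double on the right.

Now read the left side. One molecule is the nitrile imine, an open chain of C2, N1 and N3, with a formal positive charge on N1 and a formal negative charge on N3. And its partner? That is formaldehyde, with C9 as its carbon and O8 as its oxygen. On the right you have one neutral molecule, with both formal charges gone. Its ring has five atoms: C2, N1, N3, C9 and O8, in that order, with O8 closing back onto C2. What sits on those atoms? You find a chlorine atom on C2, a phenyl group on N3 and two hydrogens on C9, while N1 and O8 bear ring bonds alone.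

One set of geometries, optimised at B3LYP-D3(BJ)/def2-SVP, serves both levels; the comparison is of electronic energies in the gas phase; reaction energies are differences between the separate, relaxed molecules of the two sides. For this step the calculation gives a reaction energy of -53.6 kcal/mol at B3LYP/def2-SVP and of -58.1 kcal/mol at B3LYP-D3(BJ)/def2-SVP: the reaction energy shifts by -4.5 kcal/mol. Within the class, over 67 counted steps, the median shift is -6.0 kcal/mol, with eight of ten between -8.0 kcal/mol and -4.3 kcal/mol; among those counted, this step lies inside that span. For a further step of this class, take 6.0 kcal/mol off its reaction energy at B3LYP/def2-SVP to estimate the one at B3LYP-D3(BJ)/def2-SVP, give or take 2.0 kcal/mol, as far as that span reaches from the median; that margin is on the change of level alone. Worked on this step, -53.6 kcal/mol less 6.0 kcal/mol makes -59.6 kcal/mol, where B3LYP-D3(BJ)/def2-SVP gives -58.1 kcal/mol; the two values lie 1.5 kcal/mol apart, inside the margin.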